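What does it take to run `COC(=O)O[C:6]1=[C:5](OC)[CH2:7][N:3]=[N:1][CH2:8]1>>COC(=O)O[C:6]([C:5](OC)=[CH2:7])=[CH2:8].[N:3]#[N:1]`, and how high is its barrier from one setting to the next?

Begin with the bonds. C7-N3 and C8-N1 break, and these are the only two bonds that are lost outright. C7-C5 and C6-C8 rise to double bonds, N1-N3 rises to a triple bond, and C5-C6 drops to a single bond. No pair of atoms becomes bonded that was apart in the reactant, so every change sits on a link already drawn.

Now read the reactant, `COC(=O)O[C:6]1=[C:5](OC)[CH2:7][N:3]=[N:1][CH2:8]1`, atom by atom. Its ring has six atoms: C6, C5, C7, N3, N1 and C8, in that order around. C5 and C6 share the carbon-carbon double bond of the ring. C5 bears a methoxy group, and C6 bears the oxygen of a methyl carbonate group. C7 and C8 are methylene groups: C7 links C5 to N3, and C8 links C6 to N1.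

Next comes the book-keeping with arrows. Three electron pairs take part: the two of C7-N3 and C8-N1, and the pi pair shared by C5 and C6. The pair of C7-N3 ends up between C7 and C5, the pi pair of C5 and C6 ends up between C6 and C8, and the pair of C8-N1 ends up between N1 and N3. The arrows close on themselves around the ring.

What leaves is `[N:3]#[N:1]`, dinitrogen, with N1 and N3 bonded to each other and to nothing else. What stays is the open-chain diene `[CH2:7]=[C:5](OC)[C:6](=[CH2:8])OC(=O)OC`, with C7 and C8 as its methylene ends. The methoxy group stays on C5 and the carbonate group stays on C6.

The drawing shows where the electrons end up and carries no energy. For that we turn to the calculation.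

Each number in a solvent rests on single points at the gas-phase geometries, in electronic energy at B3LYP-D3(BJ)/def2-SVP, and is set against the gas phase; the barrier is counted from the minimum at the reactant end of the path; up to 0.5 kcal/mol counts as about the same.

For this fragmentation the calculation gives a barrier of 9.0 kcal/mol in the gas phase.

In the conductor-like model acetonitrile raises the barrier by 0.1 kcal/mol and toluene raises it by 0.1 kcal/mol: both count as about the same as in the gas phase.

In SMD acetonitrile raises the barrier by 0.6 kcal/mol and toluene raises it by 0.5 kcal/mol: the second counts as about the same as in the gas phase.

Which of the two continuum models is used, the conductor-like one or SMD, moves the barrier by no more than 0.5 kcal/mol for either solvent.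

Charges are IAO charges.

The labelled atoms are the ring carbons C5, C6, C7 and C8 and the ring nitrogens N1 and N3 as drawn; at them C7-N3 and C8-N1 break, C7-C5 and C6-C8 rise to double bonds, N1-N3 rises to a triple bond, and C5-C6 drops to a single bond.

Signs aside, the labelled atoms bear about as much charge at the transition state as at the reactant end of the path.

In every 100 steps computed alike whose labelled atoms bear about as much charge, signs aside, at the transition state, acetonitrile in the conductor-like model lowers the barrier in 54, raises it in 13 and leaves it about the same in 33: this step belongs to the 33 with about the same barrier; in SMD acetonitrile raises this step's barrier.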